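How high is the barrier when a cobalt hydride hands its hydrogen to a bound alkene? A good answer starts from the drawing, which sets out the step: `[CoH:5]<-1(<-[C-:6]#[O+])(<-[CH2:3]=[CH:4]1COc1ccc(NC(=O)C2CC2)cc1)(<-[C-]#[O+])<-[P:1](c1ccccc1)(c1ccccc1)c1ccccc1>>[Co:5](<-[C-:6]#[O+])(<-[P:1](c1ccccc1)(c1ccccc1)c1ccccc1)(<-[C-]#[O+])[C@H:4](COc1ccc(cc1)NC(C1CC1)=O)[CH3:3]`

What happens here is a hydride shift from cobalt to the end carbon of a bound alkene. At the start Co5 bears triphenylphosphine and two carbon monoxide ligands. The alkene is C3-C4, with C3 as its end carbon, and C4 carries an aryloxymethyl arm that ends in a cyclopropyl amide. The alkene starts lined up with the bond from Co5 to H5. The origin of geometries and energies is OrbMol v2 (a neural network potential); OrbMol v2 imitates ωB97M-V/def2-TZVPD, and a small network taught at that level on similar steps corrected energies and geometries alike. C3-H5 forms, and Co5-H5 and Co5-C3 pass into an agostic contact. At the end H5 and C3 are held by Co5 in an agostic contact that is not drawn. On Co5, P1 starts opposite H5, and at the end it still stands opposite H5. This is one step of the cycle, from a complex treated as formed. All three points were treated as singlets.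

The forecaster saw the structures, the type of step, the method and a remark on the start, but no number. The forecaster judged the metal electron-rich, with triphenylphosphine donating strongly and the carbon monoxide ligands withdrawing too little charge to stop back-donation into the alkene. It reasoned that little reorganisation was needed at the start and that the compact, non-directional hydrogen orbital could bond to C3 while still bonding to Co5. It also judged that the phosphine weakened the metal-hydrogen bond, which helped the shift further. Against this, it weighed the crowding that came with placing the substituted carbon C4 on the metal beside the phenyl rings and carbon monoxide, and it settled on a modest barrier rather than a vanishing one. It expected an unsaturated alkyl, partly rescued by an agostic contact from the new methyl group, with a fairly weak metal-carbon bond, and therefore only a mildly downhill step. From the low barrier and mild exothermicity it inferred a slightly early, tight saddle point, with C3-H5 still long and Co5-H5 stretched only a little.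

Gas-phase electronic energy is meant, measured from the starting minimum. The forward step meets a barrier that comes to 1.7 kcal/mol, set beside 4.4 kcal/mol for the reverse step. A single starting conformer stands behind the barrier. The second minimum sits 2.7 kcal/mol below the first. For the barrier the guess was 6.0 kcal/mol, 4.3 kcal/mol too high; for end minus start the guess was -5.0 kcal/mol, 2.3 kcal/mol too low.

The lengths at the moving hydrogen come next. C3-H5 passes from 1.68 Å in the transition structure to 1.21 Å in the second minimum. For C3-H5 at the transition state the guess, 1.68 Å, equals what was computed. Co5-H5 is 1.48 Å in the transition state, against 1.47 Å in the first minimum and 1.64 Å in the second minimum. On Co5-H5 at the saddle point the forecaster offered 1.54 Å, which is 0.06 Å too long. At the saddle point the angle Co5-H5-C3 comes to 84°.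

The bonds around the metal follow. Co5-C3 goes from 2.15 Å in the first minimum to 2.11 Å at the saddle and to 2.14 Å in the second minimum. Co5-C4 moves from 2.09 Å at the saddle point to 1.98 Å in the second minimum, and C4-C3 runs from 1.37 Å in the first minimum to 1.40 Å at the transition state and to 1.48 Å in the second minimum. Co5-P1 passes from 2.21 Å through 2.19 Å in the transition state to 2.14 Å, and Co5-C6 reads 1.78 Å in the transition structure, against 1.77 Å in the first minimum and 1.83 Å in the second minimum.

One barrier of the step, forward or back, is near the method's error. The electronic energies include no zero-point energy, while a hydrogen moves in this step. Forms with the ligands rearranged were not computed, and no other reactive group of the molecule was tested. The drawing fixed which carbon ends on cobalt, and the calculation did not choose it.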